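`CC(C)C[C:4]1=[CH:8][CH:3]=[CH:9][C@:6]1(C)[CH:7]=O`

The five-membered ring holds one saturated carbon, C6, which carries a methyl group and the formyl carbon C7. Its ring neighbour C4 carries an isobutyl group and a double bond to C8, and a second ring double bond joins C3 and C9. The step as drawn is `CC(C)C[C:4]1=[CH:8][CH:3]=[CH:9][C@:6]1(C)[CH:7]=O>>CC(C)C[C@@:4]1([CH:7]=O)[CH:8]=[CH:3][CH:9]=[C:6]1C`. As drawn, from left to right, this step is a [1,5]-sigmatropic shift of an acyl group around a cyclopentadiene ring. C7-C4 forms and C7-C6 breaks. C8-C3 rises to a double bond and C4-C8 drops to a single bond; C6-C9 gains double-bond character and C3-C9 drops to a single bond. In the structure on the right, C4 carries both the isobutyl group and the formyl group, and the methyl group stands on the double-bonded ring carbon C6.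

From the structures the forecaster reasoned that the formyl group would decide the barrier. A carbonyl group should be a good migrant because its empty pi orbital could overlap with the diene at the bridging geometry. That overlap should stabilise the transition state beyond what an alkyl group would allow. The forecaster expected the barrier to stay above that of a hydrogen migration. The methyl and isobutyl groups should act as spectators. The two bond changes should run together because C7 would be shared by a breaking and a forming bond of the same type. The forecaster assumed a step close to thermoneutral, so the transition state should be central. The path should be a single smooth stage through one saddle.

In what comes next, energies are given in electronic energy at B3LYP-D3(BJ)/def2-SVP in the gas phase and a barrier is counted from the minimum at the reactant end of the path, unless something else is named. For the bonds at C7, by bond order is meant the Wiberg bond order in the IAO basis.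

Where does the transition state lie? The transition state lies at 48% of the stretch of the path in which the bonds change. Around C7 the bonds to look at are C7-C4 and C7-C6: the point at 48% of the stretch of the path in which the bonds change has an electronic energy at B3LYP-D3(BJ)/def2-SVP in the gas phase of 12.8 kcal/mol above the minimum at the reactant end of the path, with 1.87 Å for C7-C4 (bond order 0.44), 1.87 Å for C7-C6 (0.45). As to the position of the saddle point, the blind forecast that the transition state would be central holds: early or late is judged here by the bond orders: on average the two forming and breaking bonds have come 50% of their way at the transition state (early under 40%, late over 60%), which makes it central; the place on the way, in per cent of the stretch, is a second measure.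

How high is that saddle point? The calculation gives a barrier that comes to 13.5 kcal/mol in electronic energy above the minimum at the reactant end of the path at ωB97M-V/def2-TZVP//B3LYP-D3(BJ)/def2-SVP in the gas phase. The profile along the path has a barrier that comes to 12.8 kcal/mol in electronic energy above the minimum at the reactant end of the path at B3LYP-D3(BJ)/def2-SVP in the gas phase. The blind forecast of 22.0 kcal/mol for the barrier in electronic energy above the minimum at the reactant end of the path at B3LYP-D3(BJ)/def2-SVP in the gas phase turned out 9.2 kcal/mol too high.

For the two bonds at C7, C7-C4 is half changed at 50% of the stretch of the path in which the bonds change, and C7-C6 is half changed at 47% of that stretch. The blind forecast that the two bonds would change together along the path is left without a verdict here. Regarding the shape of the path, the forecast that the path would run in one stage holds: along the path the bonds change in one stage.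

Back at C7, the same pair of bonds, C7-C4 and C7-C6, is the one to read once more: the point at 99% of the stretch of the path in which the bonds change has an electronic energy at B3LYP-D3(BJ)/def2-SVP in the gas phase of 2.2 kcal/mol above the minimum at the reactant end of the path, with 1.58 Å for C7-C4 (bond order 0.85), 2.23 Å for C7-C6 (0.10). At 99% of that stretch the path is not yet at its end: the energy there lies 2.2 kcal/mol above the minimum at the product end of the path. The step comes out with a 0.0 kcal/mol reaction energy in electronic energy between the minima at the two ends of the path at B3LYP-D3(BJ)/def2-SVP in the gas phase.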